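`CO[B:5](OC)[CH2:1][CH:2]=[CH2:4].FC[CH:8]=[O:9]`

Two bonds have to be made, C4-C8 and B5-O9, and one has to be broken, C1-B5. Let us put the partners on the board. On the left we draw the boron compound `CO[B:5](OC)[CH2:1][CH:2]=[CH2:4]`: B5 carries two methoxy groups and the methylene carbon C1, C1 is joined to C2, and C2 is joined by a double bond to the terminal carbon C4. Beside it goes the aldehyde `FC[CH:8]=[O:9]`, where C8 is double-bonded to O9 and carries a fluoromethyl group and one hydrogen. On the right we write the product, `CO[B:5](OC)[O:9][C@@H:8](CF)[CH2:4][CH:2]=[CH2:1]`. Here B5 is bonded to O9 and keeps its two methoxy groups. C8 has become a stereocentre that bears O9, the fluoromethyl group and C4, and the double bond now stands at the other end of the three-carbon chain.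

Three other bonds change their order in the same step: C2-C1 rises to a double bond, C4-C2 drops to a single bond, and O9-C8 drops to a single bond. At the transition state the reacting atoms B5, C1, C2, C4, C8 and O9 form a ring of six atoms, and in the calculation that ring is a boat.

Three things stay open on our board. Where along the path does the transition state lie? How high is the barrier? And do the bonds at boron change together or one after the other?

To talk about heights we need a convention: unless something else is named, an energy here is an electronic energy at B3LYP-D3(BJ)/def2-SVP in the gas phase, and a barrier is counted from the complex of the two partners. To talk about bonds we need one too: the charges are IAO charges and the bond orders are of Wiberg's kind, in the IAO basis.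

We walk from the reactant end to the top of the climb and look at C4-C8, B5-O9 and C1-B5 there. At 48% of the stretch of the path in which the bonds change the electronic energy at B3LYP-D3(BJ)/def2-SVP in the gas phase is 14.2 kcal/mol above the complex of the two partners, with C4-C8 at 2.30 Å (bond order 0.28), B5-O9 at 1.60 Å (0.64), C1-B5 at 1.75 Å (0.69). As for the place of this saddle point, the transition state lies at 48% of the stretch of the path in which the bonds change. Judged by how far the bond changes have come, the transition state is early.

The height of the saddle point comes out as a barrier of 14.2 kcal/mol in electronic energy above the complex of the two partners at B3LYP-D3(BJ)/def2-SVP in the gas phase. Beside it stands a barrier of 17.8 kcal/mol in electronic energy above the complex of the two partners at ωB97M-V/def2-TZVP//B3LYP-D3(BJ)/def2-SVP in the gas phase.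

Let us stay at the saddle point for a moment. Of the two new bonds, the one to boron and the one between the carbons, which has moved on further? At the transition state, B5-O9 is further along than C4-C8. And how does the new bond to boron compare with the bond that boron is giving up? At the transition state, B5-O9 is further along than C1-B5.

Now we go on to the product end of the path and look at the same three bonds once more. At 99% of the stretch of the path in which the bonds change the electronic energy at B3LYP-D3(BJ)/def2-SVP in the gas phase is 19.9 kcal/mol below the complex of the two partners, with C4-C8 at 1.58 Å (bond order 0.94), B5-O9 at 1.38 Å (1.07), C1-B5 at 2.43 Å (0.09). Looking back over the whole walk, the path has a single stage.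

That leaves the two bonds at boron, the one it gains to oxygen and the one it gives up to carbon. Where on the path does each reach its midpoint? B5-O9 is half changed at 41% of the stretch of the path in which the bonds change. C1-B5 is half changed at 63% of that stretch. For the sequence at boron, along the path B5-O9 changes before C1-B5.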